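Two structures stand side by side: `COc1cn(C)[c:6]([N:2]=[N+:1]=[N-:3])[n:8]1>>COc1cn(C)[c:6]2[n:2][n:1][n:3][n:8]12`.

The forecaster pictured the end nitrogen N3 of the azide swinging toward the ring nitrogen N8. It reasoned that the lone pair on N8 would act as the nucleophilic end of the closure. It judged that N3 would act as the electrophilic end.

What does the drawing itself fix? The step drawn here, read from left to right, is an azide-tetrazole ring closure. The azide chain is attached to C6 through N2, with N1 in the middle and N3 at the end. N8 is a ring neighbour of C6, and the other neighbouring ring nitrogen carries the methyl group. The methoxy group stands on the ring carbon bonded to N8. The product as drawn has two fused rings of five atoms. The new bond is N8-N3, and no bond is drawn as breaking. Two further bonds to watch are C6-N2 and N1-N3.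

How high should the barrier be? The forecaster reasoned that an intramolecular closure should start out geometrically preorganized. It argued that the methoxy and methyl groups should donate electrons, and it expected the greater lone-pair availability on N8 to favour attack on N3. The barrier should then lie somewhat below that of the same closure without these two groups.

Where should the transition state stand? The forecaster assumed a nearly thermoneutral and concerted reorganization of bonding. It pictured the forming bond as still long at the transition state. It concluded that the transition state should be central.

Now the path itself. The level is ωB97M-V/def2-TZVP//B3LYP-D3(BJ)/def2-SVP in the gas phase and the energies are given in electronic energy, unless something else is named; a barrier is counted from the minimum at the reactant end of the path. The path runs in one stage, and the saddle point has a single imaginary frequency of 305i cm-1.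

How high is the climb? The calculation gives a 25.4 kcal/mol barrier in electronic energy above the minimum at the reactant end of the path at ωB97M-V/def2-TZVP//B3LYP-D3(BJ)/def2-SVP in the gas phase. The blind forecast of 18.0 kcal/mol for the barrier in electronic energy above the minimum at the reactant end of the path at ωB97M-V/def2-TZVP//B3LYP-D3(BJ)/def2-SVP in the gas phase came out 7.4 kcal/mol too low. The other end of the path comes with a reaction energy of 9.4 kcal/mol in electronic energy between the minima at the two ends of the path at ωB97M-V/def2-TZVP//B3LYP-D3(BJ)/def2-SVP in the gas phase. At this level the closure is more uphill than the nearly thermoneutral step that the forecaster assumed.

How far apart are the two atoms at the top of the climb? The optimised structure has an N8-N3 distance of 1.86 Å at the transition state. The forecast of 2.00 Å for N8-N3 came out 0.14 Å too long, which counts as a hit. The closed product has an N8-N3 distance of 1.36 Å at the product end of the path.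

What happens to the charges on the two atoms that meet? The bond orders are of Wiberg's kind, in the IAO basis and the charges are IAO charges, at B3LYP-D3(BJ)/def2-SVP. The ring nitrogen starts with -0.41 e on N8 at the reactant end of the path and then carries -0.25 e on N8 at the transition state. The azide end starts with -0.14 e on N3 at the reactant end of the path and then carries -0.08 e on N3 at the transition state.

How far has each bond come at the saddle point? The computed structure has N8-N3 with a bond order of 0.55, C6-N2 with a bond order of 1.21 and N1-N3 with a bond order of 1.98. N8-N3 has made 47% of its change in bond order. The blind forecast that the transition state would be central holds: the transition state is central.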